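In the ketene `O=[C:1]=[CH:8]F`, C1 carries the carbonyl oxygen and is doubly bonded to C8, which bears one fluorine and one hydrogen. In the alkene `C1CO[CH:5]=[CH:3]C1`, C5 carries the ring oxygen and one hydrogen, while C3 carries a ring methylene group and one hydrogen. The product as drawn is `O=[C:1]1[C@H:8](F)[C@H:3]2CCCO[C@@H:5]12`. As drawn, from left to right, this step is a [2+2] cycloaddition of a ketene with an alkene to a cyclobutanone. The alkene is a six-membered ring with one oxygen atom and one double bond. The product is bicyclic: a four-membered ketone ring shares one edge with a six-membered ring that holds one oxygen atom. Two bonds form. C8-C3 joins the fluorine-bearing ketene carbon to the alkene carbon with the methylene group, and C1-C5 joins the carbonyl carbon to the alkene carbon with the ring oxygen. No bond breaks outright. C8-C1 drops to a single bond, and C5-C3 drops to a single bond. In the product, the carbonyl carbon C1 is flanked by C8 with its fluorine and by C5 with its ring oxygen. The drawing specifies the configuration at C8, C3 and C5, three stereocentres that each hold one hydrogen. A reaction energy is the difference between the separate, relaxed molecules of the two sides; the energies are electronic, in the gas phase; one set of geometries, optimised at B3LYP-D3(BJ)/def2-SVP, serves both levels. For this step the calculation gives a reaction energy of -28.3 kcal/mol at B3LYP/def2-SVP and of -33.7 kcal/mol at B3LYP-D3(BJ)/def2-SVP; the shift is -5.4 kcal/mol. Within the class, over 85 counted steps, shifts run from -7.5 kcal/mol to -5.0 kcal/mol in eight cases of ten, with a median of -6.2 kcal/mol; this step is among those counted and lies inside that span. For a further step in this class, the reaction energy at B3LYP-D3(BJ)/def2-SVP is estimated as the one at B3LYP/def2-SVP less 6.2 kcal/mol; the margin is 1.3 kcal/mol, as far as that span reaches from the median; the margin is on the shift between the two levels alone, not on how accurate either level is. On this step: -28.3 kcal/mol less 6.2 kcal/mol gives -34.5 kcal/mol, where B3LYP-D3(BJ)/def2-SVP gives -33.7 kcal/mol, a gap of 0.8 kcal/mol, inside the margin.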